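How can one step have several barriers, and which number is the barrier?

Begin with the drawing: `C1C[C:2](=[O+:9][O-:8])C1>>C1C[C:2]2(C1)[O:8][O:9]2`. C2 carries two methylene groups and is double-bonded to O9. O9 bears the positive charge and holds O8, the end atom, which bears the negative charge. The two methylene groups belong to a ring of four carbons, and that ring appears on both sides of the arrow. On the right, a three-membered ring of one carbon and two oxygens has joined it. Reading the two sides against each other, C2-O8 forms and C2-O9 drops to a single bond.

As drawn, from left to right, this step is a closure of a carbonyl oxide to a dioxirane.

How high is the saddle point on the way there, and what happens to that height when we change the kind of energy or the starting point of the count? Every number below belongs to the same saddle point, so let us take them one at a time.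

Barriers are counted from the reactant at its lowest located minimum; unless something else is named they are given in electronic energy, in the gas phase, at ωB97M-V/def2-TZVP//B3LYP-D3(BJ)/def2-SVP. Counted that way, the step has a barrier of 16.8 kcal/mol in electronic energy above the reactant at its lowest located minimum at ωB97M-V/def2-TZVP//B3LYP-D3(BJ)/def2-SVP in the gas phase.

Now go through the kinds of energy in turn. With zero-point energy, the calculation arrives at a barrier of 16.0 kcal/mol in electronic energy with zero-point energy above the reactant at its lowest located minimum at ωB97M-V/def2-TZVP//B3LYP-D3(BJ)/def2-SVP in the gas phase. Enthalpy comes next, with a barrier of 15.7 kcal/mol in enthalpy above the reactant at its lowest located minimum at ωB97M-V/def2-TZVP//B3LYP-D3(BJ)/def2-SVP in the gas phase. Seen as a shift, going from electronic energy to enthalpy at B3LYP-D3(BJ)/def2-SVP in the gas phase lowers the barrier, counted from the reactant at its lowest located minimum, by 1.2 kcal/mol. For free energy, the step has a barrier of 16.6 kcal/mol in free energy (harmonic, 1 atm) above the reactant at its lowest located minimum at ωB97M-V/def2-TZVP//B3LYP-D3(BJ)/def2-SVP in the gas phase. With the low modes treated in their own way, it shows a barrier of 16.3 kcal/mol in free energy (low modes after Grimme, 1 atm) above the reactant at its lowest located minimum at ωB97M-V/def2-TZVP//B3LYP-D3(BJ)/def2-SVP in the gas phase.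

The standard state of a free energy for dissolved species is the reference concentration to which that free energy refers. On that reference, the step has a barrier of 16.3 kcal/mol in free energy (low modes after Grimme, 1 M) above the reactant at its lowest located minimum at ωB97M-V/def2-TZVP//B3LYP-D3(BJ)/def2-SVP in the gas phase. The harmonic treatment gives a barrier of 16.6 kcal/mol in free energy (harmonic, 1 M) above the reactant at its lowest located minimum at ωB97M-V/def2-TZVP//B3LYP-D3(BJ)/def2-SVP in the gas phase. As a shift, going from electronic energy to free energy (low modes after Grimme, 1 M) at B3LYP-D3(BJ)/def2-SVP in the gas phase moves the barrier, counted from the reactant at its lowest located minimum, by 0.5 kcal/mol, which counts as about the same.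

From where else can we count? The minimum at the reactant end of the path is a starting point of its own, and from there the step has a barrier of 16.8 kcal/mol in electronic energy above the minimum at the reactant end of the path at ωB97M-V/def2-TZVP//B3LYP-D3(BJ)/def2-SVP in the gas phase.

And where does the step lead? The step has a reaction energy in electronic energy between the minima at the two ends of the path at B3LYP-D3(BJ)/def2-SVP in the gas phase that comes to -21.7 kcal/mol. The path shows a reaction energy in electronic energy between the minima at the two ends of the path at ωB97M-V/def2-TZVP//B3LYP-D3(BJ)/def2-SVP in the gas phase that comes to -25.4 kcal/mol.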